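Bonds first. In `CS[C:8]([O:2][CH2:7][CH3:3])=[S:6]` H3-C3 breaks, C7-O2 breaks, and H3-S6 forms. On the drawn structures C3-C7 rises to a double bond, O2-C8 rises to a double bond, and C8-S6 drops to a single bond. What comes out is ethene, `C=C`, plus `CSC(=O)S`. Whole thing as drawn: `CS[C:8]([O:2][CH2:7][CH3:3])=[S:6]>>[CH2:3]=[CH2:7].CS[C:8](=[O:2])[SH:6]`.

Tracing the connectivity: S6 is double-bonded to C8, C8 carries O2, O2 carries C7, C7 carries C3, and H3 sits on C3. At the saddle point the reacting atoms form a ring of six atoms: H3, C3, C7, O2, C8, S6. The methylthio group on C8 is a spectator; none of its bonds change.

Questions for later me: how high is the barrier for passing H3 across to S6 while ethene leaves? What does the reaction energy come to? And how much does the barrier move when only the level changes?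

Bookkeeping note before any energy: the level is B3LYP-D3(BJ)/def2-SVP in the gas phase and the energies are given in electronic energy, unless something else is named; a barrier is counted from the reactant at its lowest located minimum. The saddle point and the minima on both sides were optimised there, and all other levels are single points on those structures.

At the geometry's own level the calculation gives a barrier in electronic energy above the reactant at its lowest located minimum at B3LYP-D3(BJ)/def2-SVP in the gas phase that comes to 40.0 kcal/mol. For the two sides it gives a 17.4 kcal/mol reaction energy in electronic energy between the separate, relaxed molecules of the two sides at B3LYP-D3(BJ)/def2-SVP in the gas phase.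

Now the same functional with the dispersion term taken off. The calculation gives a barrier in electronic energy above the reactant at its lowest located minimum at B3LYP/def2-SVP//B3LYP-D3(BJ)/def2-SVP in the gas phase that comes to 40.5 kcal/mol. On what that term does: at B3LYP-D3(BJ)/def2-SVP, in electronic energy, the D3(BJ) dispersion term moves the barrier, counted from the reactant at its lowest located minimum, by 0.4 kcal/mol, which counts as about the same.

Next in line, the other hybrid with the same correction. Here the calculation gives a barrier in electronic energy above the reactant at its lowest located minimum at PBE0-D3(BJ)/def2-SVP//B3LYP-D3(BJ)/def2-SVP in the gas phase that comes to 42.6 kcal/mol. Against the starting level, set against B3LYP-D3(BJ)/def2-SVP, PBE0-D3(BJ)/def2-SVP//B3LYP-D3(BJ)/def2-SVP raises the barrier, counted from the reactant at its lowest located minimum, by 2.5 kcal/mol, both in electronic energy in the gas phase.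

Then the two range-separated ones. For the one with its own dispersion term, set against B3LYP-D3(BJ)/def2-SVP, ωB97X-D/def2-SVP//B3LYP-D3(BJ)/def2-SVP raises the barrier, counted from the reactant at its lowest located minimum, by 5.7 kcal/mol, both in electronic energy in the gas phase. For its sibling, set against B3LYP-D3(BJ)/def2-SVP, ωB97M-V/def2-SVP//B3LYP-D3(BJ)/def2-SVP raises the barrier, counted from the reactant at its lowest located minimum, by 7.1 kcal/mol, both in electronic energy in the gas phase.

Last one, where the basis set changes as well. The calculation gives a barrier in electronic energy above the reactant at its lowest located minimum at M06-2X/def2-TZVP//B3LYP-D3(BJ)/def2-SVP in the gas phase that comes to 47.3 kcal/mol. Its reaction energy comes out as a 16.4 kcal/mol reaction energy in electronic energy between the separate, relaxed molecules of the two sides at M06-2X/def2-TZVP//B3LYP-D3(BJ)/def2-SVP in the gas phase. For the comparison, set against B3LYP-D3(BJ)/def2-SVP, M06-2X/def2-TZVP//B3LYP-D3(BJ)/def2-SVP raises the barrier, counted from the reactant at its lowest located minimum, by 7.3 kcal/mol, both in electronic energy in the gas phase.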